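Start at the reactant end of the path, before any bond has started to change. The step as drawn, with its labels: `N#CC/[CH:7]=[CH:9]/[CH:4]=[CH:5]\[CH:6]=[CH2:1]>>N#CC[C@@H:7]1[CH2:1][CH:6]=[CH:5][CH:4]=[CH:9]1`. The left side is one open-chain molecule, `[CH2:1]=[CH:6]/[CH:5]=[CH:4]\[CH:9]=[CH:7]\CC#N`, a triene. Walk along the chain from its methylene end. C1 is a bare terminal carbon with two hydrogens, double-bonded to C6. C6 is singly bonded to C5, C5 is double-bonded to C4, C4 is singly bonded to C9, and C9 is double-bonded to C7. C7 carries one hydrogen and the cyanomethyl group. So three double bonds alternate with two single bonds along six carbons. The C5-C4 double bond is drawn cis, and the C9-C7 double bond is drawn trans. The right side, `N#CC[C@H]1C=CC=CC1`, is a ring of six carbons with two double bonds, and the cyanomethyl group hangs from one ring carbon.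

As drawn, from left to right, this step is a 6 pi electrocyclic ring closure.

Now the bookkeeping for the step. One new bond appears: C1-C7 forms between the two ends of the chain, and this closes the ring. The ring runs C7, C9, C4, C5, C6, C1 and back to C7, so all six chain carbons end up in it and the cyanomethyl group stays outside. Nothing is marked as breaking. The other five ring bonds change order. C1-C6 drops to a single bond, C5-C4 drops to a single bond, and C9-C7 drops to a single bond. C6-C5 rises to a double bond, and C4-C9 rises to a double bond. Count of double bonds: three on the left, two on the right, with the new single bond making up the difference. The atoms are the same on both sides.

What the two reacting ends carry, as drawn: C1 has only its two hydrogens and ends up as the ring methylene, bonded to C6 and C7. C7 has its hydrogen and the cyanomethyl group, a methylene link with the cyano group one carbon further out. In the ring C7 is a saturated carbon with four different neighbours, and the product is drawn with a defined configuration there. C9, C4, C5 and C6 carry hydrogen alone.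

A bond's progress is the share made of its change in Wiberg bond order from end to end of the path; the energies, electronic, in the gas phase, at B3LYP-D3(BJ)/def2-SVP, count from the minimum at the reactant end of the path. 19.5 kcal/mol is the barrier, -24.7 kcal/mol the reaction energy. The saddle point has C1-C7 at 2.28 Å (bond order 0.41). There the forming bond has come 41% of its way; in its class, 174 steps computed alike, the median is 40% and eight of ten lie between 37% and 41%: this step lies at the upper edge of that span, within a point of its end. These steps split at their median reaction energy, -22.7 kcal/mol: the more downhill half has its saddle points at a median of 41%, the other half at 39%: 2 points apart, the more downhill half the further along, but step by step the tie is weak (a correlation of -0.45 between reaction energy and progress; short of -0.50): in this class the two halves do not part clearly; this step is of the more downhill half. Three classes computed alike, in the order of their median reaction energies, each with that median and with the median of how far the bonds have come at its saddle points: a 1,3-dipolar cycloaddition of a diazo compound to an alkyne, 233 steps: -44.0 kcal/mol, 27%; this step's class, 174 steps: -22.7 kcal/mol, 40%; a loss of dihydrogen from a cyclohexa-1,4-diene to an arene, 45 steps: -3.4 kcal/mol, 47%. A next step of this step's class has 3 points to allow for around the class's median: eight of ten or more of its steps keep within that.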